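The question is how high the barrier of the step `CC/[C:2](=[N:5]\C(C)C)[N:6](C)[C:3](C)=O>>CC/[C:2]([N:5](C(C)C)[C:3](C)=O)=[N:6]\C` lies and what its transition state looks like, bond by bond.

The forecaster thought that nothing beyond C2, N5, C3 and N6 would change in this event. As drawn, from left to right, this step is a 1,3-shift of an acyl group between the two nitrogens of an amidine.

The structures can be read directly. On the left, the acetyl carbon C3 is bonded to N6, which also bears a methyl group. N5 carries an isopropyl group and is joined to C2 by the drawn double bond, and C2 bears an ethyl group. On the right, N5 has taken on the acetyl group and keeps its isopropyl group, while N6 keeps only its methyl group besides C2. The acetyl group stays whole as drawn. C3-N5 forms and C3-N6 breaks. C2-N5 drops to a single bond, and N6-C2 rises to a double bond.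

The forecaster reasoned that the lone pair on N5 would act as the nucleophile. It expected that pair to be reasonably available, but it mistakenly thought the pair would have to swing out of conjugation to reach C3, when an imine lone pair already lies outside the pi system. The acetyl carbonyl should serve as a good electrophile. The forecaster argued that N6 would be a tolerable leaving group because it would become an imine nitrogen stabilised by conjugation with C2. The forecaster assumed that the ethyl group on C2 and the alkyl groups on both nitrogens would be mainly spectators. The cyclic arrangement of the reacting atoms should force poor overlap between the N5 lone pair and the carbonyl pi system, and it should compress the angles at C2. The forecaster judged that these costs would push the barrier up. It reasoned that a carbonyl carbon would readily become tetrahedral, and it concluded that this would limit the barrier. At the crest both partial bonds to C3 should be long but similar. The forecaster expected the forming C3-N5 to be slightly the shorter of the two. The forecaster reasoned that the exchange would be close to degenerate, so the transition state should be central.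

The answer now turns to the calculation, beginning with the geometry of the crest. The optimised saddle point of this step has a single imaginary frequency of 247i cm-1. C3-N5 makes up 64% of the stretching of the two forming and breaking bonds in the imaginary mode, and C3-N6 makes up 36% of the stretching of the two forming and breaking bonds in the imaginary mode.

The bond that breaks comes next. The acetyl carbon starts out on N6, with C3-N6 at 1.40 Å at the reactant end of the path. The same bond then measures C3-N6 at 1.66 Å at the transition state. The forecast of 1.95 Å for C3-N6 was 0.29 Å too long.

On the other side of C3, the incoming nitrogen shows C3-N5 at 1.76 Å. For the forming bond, the forecast of 1.85 Å for C3-N5 was 0.09 Å too long, which counts as a hit. The path ends with C3-N5 at 1.39 Å at the product end of the path. Set side by side, C3-N6 at the transition state, 1.66 Å, is shorter than C3-N5, 1.76 Å. The forecast that C3-N5 would be slightly the shorter of the two did not hold.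

The second part of the question concerns the electronic shape of the crest. Bond orders are Wiberg bond orders in the IAO basis and charges are IAO charges, at B3LYP-D3(BJ)/def2-SVP. The acetyl carbon and the two nitrogens begin with C3 with a charge of 0.43 e at the reactant end of the path, N6 with a charge of -0.18 e and N5 with a charge of -0.32 e. They then carry C3 with a charge of 0.45 e at the transition state, N6 with a charge of -0.22 e and N5 with a charge of -0.27 e.

The two bonds at C3 carry a C3-N5 bond order of 0.55 and a C3-N6 bond order of 0.65. The two bonds at C2 carry an N6-C2 bond order of 1.40 and a C2-N5 bond order of 1.44. Measured against the two ends of the path, C3-N5 has covered 47% of the way to its product bond order, and C3-N6 has covered 43% of the way to its product bond order. The two forming and breaking bonds have made 45% of their change in bond order on average. At the transition state, C3-N5 and C3-N6 are about equally far along. The blind forecast that the transition state would be central holds: the saddle point is central.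

The last part of the question is the height of the step. For the energies, unless the sentence names something else, read every energy as electronic energy at ωB97M-V/def2-TZVP on geometries from B3LYP-D3(BJ)/def2-SVP in the gas phase and every barrier as measured from the reactant at its lowest located minimum. The step carries a reaction energy of 2.9 kcal/mol in electronic energy between the reactant and the product, each at its lowest located minimum at ωB97M-V/def2-TZVP//B3LYP-D3(BJ)/def2-SVP in the gas phase. The climb to the crest comes out as a barrier of 30.9 kcal/mol in electronic energy above the reactant at its lowest located minimum at ωB97M-V/def2-TZVP//B3LYP-D3(BJ)/def2-SVP in the gas phase. The blind forecast of 28.0 kcal/mol for the barrier in electronic energy above the reactant at its lowest located minimum at ωB97M-V/def2-TZVP//B3LYP-D3(BJ)/def2-SVP in the gas phase was 2.9 kcal/mol too low.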